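`C/[N+:5]([CH2-:7])=[CH:6]/c1ccc([N+](=O)[O-])cc1.FC(F)[C:1]#[CH:4]`

Take nothing on trust, and begin with the bonds. Two bonds have to be made, C6-C1 and C7-C4, and no bond is drawn as breaking. The reaction as drawn is `C/[N+:5]([CH2-:7])=[CH:6]/c1ccc([N+](=O)[O-])cc1.FC(F)[C:1]#[CH:4]>>C[N:5]1[CH2:7][CH:4]=[C:1](C(F)F)[C@H:6]1c1ccc([N+](=O)[O-])cc1`. The step drawn here, read from left to right, is a 1,3-dipolar cycloaddition of an azomethine ylide to an alkyne.

What does the left-hand side really hold? In the ylide `C/[N+:5]([CH2-:7])=[CH:6]/c1ccc([N+](=O)[O-])cc1`, N5 carries a methyl group and a formal positive charge. It is joined to C7, a methylene end with a formal negative charge, and by a double bond to C6, which bears the nitrophenyl group. The alkyne `FC(F)[C:1]#[CH:4]` has C1, bearing the difluoromethyl group, triply bonded to C4, which bears one hydrogen.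

Now check the right-hand side against that: `C[N:5]1[CH2:7][CH:4]=[C:1](C(F)F)[C@H:6]1c1ccc([N+](=O)[O-])cc1`. C7 is joined to C4 and C6 to C1, so a ring closes through N5. The drawn product holds a five-membered ring. C1-C4 drops to a double bond, and N5-C6 to a single bond. Count the groups as well: the methyl group stays on N5, C4 keeps its hydrogen, and the carbon with the difluoromethyl group stands next to the carbon with the nitrophenyl group. That is all the drawing can say. The height of the climb and the place of the transition state on the path it leaves open.

Terms come next: here the level is B3LYP-D3(BJ)/def2-SVP in the gas phase, energies are told in electronic energy and a barrier is measured from the complex of the two partners, save where something else is named. As for the bonds, by bond order is meant the Wiberg bond order in the IAO basis, by charge the IAO charge.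

Where does the transition state lie? 25% of the stretch of the path in which the bonds change lies before the transition state.

How far apart do C6 and C1 stand, and C7 and C4? 25% of the way along the stretch of the path in which the bonds change, the electronic energy at B3LYP-D3(BJ)/def2-SVP in the gas phase lies 4.8 kcal/mol above the complex of the two partners; C6-C1 measures 2.58 Å (bond order 0.16), C7-C4 measures 2.38 Å (0.24).

How high is the barrier, counted at two levels? The calculation gives a 4.8 kcal/mol barrier above the complex of the two partners, in electronic energy at B3LYP-D3(BJ)/def2-SVP in the gas phase. Beside it stands a 5.2 kcal/mol barrier above the complex of the two partners, in electronic energy at ωB97M-V/def2-TZVP//B3LYP-D3(BJ)/def2-SVP in the gas phase.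

Is that transition state early or late? At the transition state the two forming bonds stand, on average, at 19% of their change in bond order; under 40% counts as early and over 60% as late, so it is early; the per cent of the stretch measures something else, the place on the way. The path has a single stage.

Back to the same four atoms, further along: what separates C6 from C1 now, and C7 from C4? 74% of the way along the stretch of the path in which the bonds change, the electronic energy at B3LYP-D3(BJ)/def2-SVP in the gas phase lies 30.4 kcal/mol below the complex of the two partners; C6-C1 measures 2.03 Å (bond order 0.68), C7-C4 measures 1.65 Å (0.92).

From the point at 74% of that stretch the energy has 45.0 kcal/mol yet to fall to the minimum at the product end of the path. The calculation puts the step at a reaction energy of -75.4 kcal/mol between the minima at the two ends of the path, in electronic energy at B3LYP-D3(BJ)/def2-SVP in the gas phase.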